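`CO[C@@:7]1(C(C)C)[CH:1]=[CH:8][C:2]1=O`

Question: what does exchanging the isopropyl group on C7 for a cyclopropyl group do to the barrier and the transition state of this ring opening?

Both reactants are four-membered rings. In `CO[C@@:7]1(C(C)C)[CH:1]=[CH:8][C:2]1=O` and in `CO[C@@:7]1(C2CC2)[CH:1]=[CH:8][C:2]1=O`, C7 carries a methoxy group and the group that varies, isopropyl in the first and cyclopropyl in the second. C2 is the ketone carbon, and C1 and C8 are the two ring carbons joined by the double bond. The reaction of the isopropyl member, as a model for both, is `CO[C@@:7]1(C(C)C)[CH:1]=[CH:8][C:2]1=O>>CO/[C:7](C(C)C)=[CH:1]\[CH:8]=[C:2]=O`. C2-C7 breaks, C1-C7 rises to a double bond, C2-C8 rises to a double bond, and C8-C1 drops to a single bond. The varied group therefore stands directly on an atom that loses a bond. The products are `CO/[C:7](=[CH:1]\[CH:8]=[C:2]=O)C(C)C` and `CO/[C:7](=[CH:1]\[CH:8]=[C:2]=O)C1CC1`, each a ketene at C2 with the varied group still on C7.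

From the structures the forecaster expected C7 to flatten along the path and to take on p-character. It reasoned that a cyclopropyl group would stabilise that developing orbital through its bent ring bonds. It mistakenly thought that an isopropyl group would offer only its carbon-hydrogen bonds, when in fact the group can donate through its carbon-carbon bonds as well as its methine carbon-hydrogen bond. The forecaster also reasoned that the pinned-back ring carbons of the cyclopropyl group would leave the methoxy group and the rotating ring ends more room than the isopropyl methyl groups would. It concluded that the cyclopropyl member should have the lower barrier, and it guessed a size for the gap too.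

The level is ωB97M-V/def2-TZVP//B3LYP-D3(BJ)/def2-SVP in the gas phase and the energies are given in electronic energy, unless something else is named; a barrier is counted from the reactant at its lowest located minimum. As for the direction, the blind forecast that the cyclopropyl member would have the lower barrier holds: the barrier in electronic energy above the reactant at its lowest located minimum at ωB97M-V/def2-TZVP//B3LYP-D3(BJ)/def2-SVP in the gas phase for the cyclopropyl member, 35.1 kcal/mol, is lower than that for the isopropyl member, 36.4 kcal/mol. The blind forecast of 1.5 kcal/mol for the gap by which the cyclopropyl member would lie below the other, both barriers taken in electronic energy above the reactant at its lowest located minimum at ωB97M-V/def2-TZVP//B3LYP-D3(BJ)/def2-SVP in the gas phase, came out 0.2 kcal/mol too large, which counts as a hit. In the calculation, the barrier in electronic energy above the reactant at its lowest located minimum at ωB97M-V/def2-TZVP//B3LYP-D3(BJ)/def2-SVP in the gas phase of the isopropyl member lies 1.3 kcal/mol above that of the cyclopropyl member.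

Now the two transition states. The bond to ask about is the one on the atom that bears the varied group, C2-C7. C2-C7 at the transition state of the cyclopropyl member, 2.11 Å, and that bond at the transition state of the isopropyl member, 2.11 Å, are about the same. Bond orders are Wiberg bond orders in the IAO basis, at B3LYP-D3(BJ)/def2-SVP. For the position along the path, the transition state is central in both members. At the end of the step, the reaction energy in electronic energy between the separate, relaxed molecules of the two sides at ωB97M-V/def2-TZVP//B3LYP-D3(BJ)/def2-SVP in the gas phase for the isopropyl member, -5.0 kcal/mol, is higher than that for the cyclopropyl member, -6.1 kcal/mol. Finally, the barrier in electronic energy above the reactant at its lowest located minimum at B3LYP-D3(BJ)/def2-SVP in the gas phase for the isopropyl member, 32.1 kcal/mol, is higher than that for the cyclopropyl member, 30.0 kcal/mol.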